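`[H]/N=[C:4](C)\[C:2](C)=[C:1](\O)[O:5]C`

C4-O5 has to form, and C2-C4 and C1-O5 have to break, in the reaction `[H]/N=[C:4](C)\[C:2](C)=[C:1](\O)[O:5]C>>[H]/N=[C:4](/C)[O:5]C.C[C:2]#[C:1]O`. A carbon-oxygen bond forms, a carbon-carbon bond breaks, a carbon-oxygen bond breaks and a carbon-carbon double bond becomes a triple bond: this step and the other members of its class, steps that start from one molecule, taken from a public data set and computed anew, share this pattern of bonds. The sorting looks at the changing bonds and at which of them share an atom, at nothing beyond in the molecule; the members hold up to 10 non-hydrogen atoms. The reactant is a single open chain. C4 is an imine carbon: it carries a double bond to a nitrogen that bears hydrogen, a methyl group and a single bond to C2. C2 carries a methyl group of its own and a double bond to C1. C1 carries a hydroxyl group and the methoxy oxygen O5, which is bonded to C1 and to a methyl group. C4 and O5 are not bonded in the reactant; they stand three bonds apart along the path through C2 and C1. In the step, C4-O5 forms, C2-C4 breaks, C1-O5 breaks and C1-C2 rises to a triple bond. At the saddle point the reacting atoms C1, C2, C4 and O5 form a ring of four atoms. One molecule gives two. One product holds the new bond from C4 to O5, and C4 now bears the methoxy oxygen in place of C2. The other product is a separate molecule of three carbons, in which the new triple bond joins C1, bearing the hydroxyl group, to C2, bearing the methyl group. Measured from the minimum at the reactant end of the path, the two barriers share one level, B3LYP-D3(BJ)/def2-SVP in the gas phase, which also gave geometries and harmonic frequencies; in this class one molecule passes through the saddle point. The zero-point energy is the vibrational energy left at absolute zero; the saddle point's share less the starting point's is added to the electronic barrier. For this step the calculation gives 92.2 kcal/mol in electronic energy and 88.5 kcal/mol with zero-point energy: its correction is -3.7 kcal/mol. Over 78 counted steps of the class: a median correction of -3.4 kcal/mol, -4.2 kcal/mol to -2.4 kcal/mol for four in five; this step's correction lies inside that range. Taking 3.4 kcal/mol off the electronic barrier of each of these steps gave the one with zero-point energy to within 1.0 kcal/mol in at least four cases in five: the margin to keep. What the median correction gives here, 88.8 kcal/mol, misses the computed 88.5 kcal/mol by 0.3 kcal/mol: inside the margin.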